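I look at the drawing first: `[CH:7]#[N+:5][NH-:6].CC(C)(C)O/[CH:8]=[CH:2]\C>>CC(C)(C)O[C@H:8]1[CH:7]=[N:5][NH:6][C@H:2]1C`. C8 carries a tert-butoxy group through its oxygen. C2 carries a methyl group. C7 carries one hydrogen. N6 carries one hydrogen and the formal negative charge. N5 sits between C7 and N6 and bears the formal positive charge. Two bonds must form, C7-C8 and N6-C2. C8-C2 drops to a single bond, and C7-N5 drops to a double bond. I count the new ring: C7, N5, N6, C2 and C8, five atoms.

The step drawn here, read from left to right, is a 1,3-dipolar cycloaddition of a nitrile imine to an alkene.

What would anyone expect from these structures? The forecaster expected C2 to be the nucleophilic end of the alkene and C8 the electrophilic end. It reasoned that C7 was the electrophilic site of the dipole and N6 the electron-rich end. The forecaster judged this pairing mismatched, and it expected the mismatch to raise the barrier. The tert-butoxy group and the cis methyl group should add a further cost. The forecaster thought the dipole very reactive all the same. For the energy of reaction, the forecaster reasoned that the alkene pi bond and the in-plane pi system of the dipole would become two new sigma bonds. Lost oxygen conjugation and eclipsed cis groups should take some of that energy back. The net change should still release energy.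

Now I commit to numbers. Unless something else is named, barriers are counted from the separated molecules and given in electronic energy, in the gas phase, at ωB97M-V/def2-TZVP//B3LYP-D3(BJ)/def2-SVP.

The calculation arrives at a 12.8 kcal/mol barrier at ωB97M-V/def2-TZVP//B3LYP-D3(BJ)/def2-SVP in the gas phase, in electronic energy, above the separated molecules. The blind forecast of 11.0 kcal/mol for the barrier in electronic energy above the separated molecules at ωB97M-V/def2-TZVP//B3LYP-D3(BJ)/def2-SVP in the gas phase proved 1.8 kcal/mol too low, which counts as a hit.

That figure is bare electronic energy, so I move on to the next kind. Zero-point energy is the vibrational energy that a molecule keeps even at absolute zero. With that term in, I reach a 14.1 kcal/mol barrier at ωB97M-V/def2-TZVP//B3LYP-D3(BJ)/def2-SVP in the gas phase, in electronic energy with zero-point energy, above the separated molecules. Enthalpy brings a 13.4 kcal/mol barrier at ωB97M-V/def2-TZVP//B3LYP-D3(BJ)/def2-SVP in the gas phase, in enthalpy, above the separated molecules. Next I take free energy, and I find a 26.4 kcal/mol barrier at ωB97M-V/def2-TZVP//B3LYP-D3(BJ)/def2-SVP in the gas phase, in free energy (harmonic, 1 atm), above the separated molecules. Then I switch the treatment of the low modes, and there stands a 26.5 kcal/mol barrier at ωB97M-V/def2-TZVP//B3LYP-D3(BJ)/def2-SVP in the gas phase, in free energy (low modes after Grimme, 1 atm), above the separated molecules. I go back to harmonic modes and switch the standard state, which yields a 24.6 kcal/mol barrier at ωB97M-V/def2-TZVP//B3LYP-D3(BJ)/def2-SVP in the gas phase, in free energy (harmonic, 1 M), above the separated molecules. With both choices in place, I arrive at a 24.6 kcal/mol barrier at ωB97M-V/def2-TZVP//B3LYP-D3(BJ)/def2-SVP in the gas phase, in free energy (low modes after Grimme, 1 M), above the separated molecules.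

Now I follow the step to where it leads. The path ends with a -59.8 kcal/mol reaction energy at ωB97M-V/def2-TZVP//B3LYP-D3(BJ)/def2-SVP in the gas phase, in electronic energy, between the minima at the two ends of the path. The same path carries a -52.1 kcal/mol reaction energy at B3LYP-D3(BJ)/def2-SVP in the gas phase, in electronic energy, between the minima at the two ends of the path. The two sides stand at a -64.7 kcal/mol reaction energy at ωB97M-V/def2-TZVP//B3LYP-D3(BJ)/def2-SVP in the gas phase, in electronic energy, between the separate, relaxed molecules of the two sides. The blind forecast of -47.0 kcal/mol for the reaction energy in electronic energy between the separate, relaxed molecules of the two sides at ωB97M-V/def2-TZVP//B3LYP-D3(BJ)/def2-SVP in the gas phase proved 17.7 kcal/mol too high.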